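`COC[C@@H:9](C)[C:7]#[N:6]`

Note to self, reacting atoms as drawn: C9 carries a hydrogen, a methyl group and a methoxymethyl arm, and C7 is the carbon of the cyano group on C9, with N6 at its far end: `COC[C@@H:9](C)[C:7]#[N:6]>>COC[C@@H:9](C)[N+:6]#[C-:7]`. In this step, as in every member of its class, a carbon-nitrogen bond forms and a carbon-carbon bond breaks; the members are steps that start from one molecule, all from two public data sets and recomputed here. The sorting looks at the changing bonds and at which of them share an atom, at nothing beyond in the molecule; the members hold up to 10 non-hydrogen atoms.

The reactant is a nitrile, an open chain with no ring anywhere and no formal charges, and C9 is its stereocentre. The three reacting atoms sit in a row, C9 to C7 to N6. C7 has no partners besides C9 and N6, and N6 is the terminal atom, bonded to C7 alone. The ether oxygen stands one carbon away from C9, outside the reacting atoms. Nothing enters and nothing leaves: one molecule goes to one isomer. Here C9-C7 breaks and C9-N6 forms, and the cyano unit ends up attached by its other end. The product is an isocyanide: C9 now bears N6, N6 carries a formal plus charge, and C7 is the terminal atom with a formal minus charge. In the drawing N6 takes the position at C9 that C7 held.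

Gas phase, electronic energies, barriers from the minimum at the reactant end of the path; the geometries come from B3LYP-D3(BJ)/def2-SVP. At B3LYP-D3(BJ)/def2-SVP this step's barrier is 62.2 kcal/mol, at ωB97M-V/def2-TZVP 56.9 kcal/mol: a move by -5.3 kcal/mol. Over 297 steps of the class, computed alike, that change has a median of -1.9 kcal/mol; its middle eight tenths run from -5.2 kcal/mol to +5.7 kcal/mol: this step lies under the lower end of that span. The class moves by -1.9 kcal/mol in the median, by less than its allowance; on a single step the median may help or not; for a next step computed alike expect the barrier at ωB97M-V/def2-TZVP within 7.6 kcal/mol of its barrier at B3LYP-D3(BJ)/def2-SVP plus the class's median: the sum lay that near in eight of ten or more of the steps counted. This step's own two misses: 5.3 kcal/mol with nothing added, 3.4 kcal/mol with the median added (60.3 kcal/mol against 56.9 kcal/mol); the second is within the allowance; the allowance is the longer of the span's two sides from the median, so a step beyond the end nearer the median can still lie within the allowance. This step is one of the 297 steps counted.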